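Two bonds have to be made in `COC(=O)[N-:6][N+:2](C)=[CH2:3].c1cc(C[C:7]#[CH:5])co1>>COC(=O)[N:6]1[N:2](C)[CH2:3][C:7](Cc2ccoc2)=[CH:5]1`: C3-C7 and N6-C5 form. No bond breaks outright. C3-N2 drops to a single bond, and C7-C5, the triple bond of `C#CCc1ccoc1`, ends as the double bond of the new ring.

In `[CH2:3]=[N+:2](C)[N-:6]C(=O)OC`, N2 carries a methyl group and the formal positive charge, and it is double-bonded to the methylene carbon C3. N6 is bonded to N2, carries the formal negative charge and bears the methoxycarbonyl group, so C3, N2 and N6 form the reacting chain of this partner. In the other partner, C5 is the terminal alkyne carbon with its hydrogen, and C7 is the inner alkyne carbon, joined through a methylene group to a furan ring. The new connections pair the ends of the chain with the ends of the alkyne: C3 goes to C7, which carries the substituent, and N6 goes to C5, which carries the hydrogen. The product holds a five-membered ring with two neighbouring nitrogen atoms, the methoxycarbonyl group on one and the methyl group on the other, and the furan ring is drawn unchanged.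

The step drawn here, read from left to right, is a 1,3-dipolar cycloaddition of an azomethine imine to an alkyne.

The drawing leaves open where the transition state lies, how high it stands and how far the forming bonds have come there. Here the level is B3LYP-D3(BJ)/def2-SVP in the gas phase, energies are told in electronic energy and a barrier is measured from the complex of the two partners, save where something else is named. Bond orders are Wiberg bond orders in the IAO basis and charges are IAO charges.

The bonds to look at here are C3-C7 and N6-C5. The point at 3% of the stretch of the path in which the bonds change has an electronic energy at B3LYP-D3(BJ)/def2-SVP in the gas phase of 4.9 kcal/mol above the complex of the two partners, with 2.76 Å for C3-C7 (bond order 0.06), 2.53 Å for N6-C5 (0.07).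

Where does the transition state lie? The transition state comes at 35% of the stretch of the path in which the bonds change.

How high does it stand? The climb comes out as a barrier of 10.1 kcal/mol above the complex of the two partners, in electronic energy at B3LYP-D3(BJ)/def2-SVP in the gas phase. Beside it stands a barrier of 13.0 kcal/mol above the complex of the two partners, in electronic energy at ωB97M-V/def2-TZVP//B3LYP-D3(BJ)/def2-SVP in the gas phase.

How far have the two forming bonds come at this saddle point? The two forming bonds have made 26% of their change in bond order at the transition state, on average: by that measure (under 40% early, over 60% late) it is early; where it lies on the way, in per cent of the stretch, is another measure. The path runs in one stage.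

The next look goes to C3-C7 and N6-C5 again. The point at 50% of the stretch of the path in which the bonds change has an electronic energy at B3LYP-D3(BJ)/def2-SVP in the gas phase of 6.9 kcal/mol above the complex of the two partners, with 2.07 Å for C3-C7 (bond order 0.50), 2.10 Å for N6-C5 (0.44). At 50% of that stretch the path is not yet at its end: the energy there lies 67.1 kcal/mol above the minimum at the product end of the path. The step has a reaction energy that comes to -60.2 kcal/mol between the minima at the two ends of the path, in electronic energy at B3LYP-D3(BJ)/def2-SVP in the gas phase.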